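On the alkyne `FC(F)C[C:2]#[CH:6]`, C6 carries only a hydrogen, while C2 carries a methylene group, and that methylene is joined to a carbon with two fluorines and a hydrogen. The partner `[N-:3]=[N+:7]=[O:1]` is a chain of three atoms: O1 at one end, N3 at the other and N7 in the middle, with a formal positive charge on N7 and a formal negative charge on N3. The product is `FC(F)C[c:2]1[o:1][n:7][n:3][cH:6]1`. As drawn, from left to right, this step is a 1,3-dipolar cycloaddition of nitrous oxide to an alkyne. Two bonds form: O1-C2, which puts the oxygen on the carbon with the side chain, and N3-C6, which puts the end nitrogen on the carbon with the hydrogen. The ring of the product has five atoms, in the order C2, O1, N7, N3, C6. C2-C6, a triple bond in the alkyne, is a ring bond in the product. O1-N7 and N7-N3, both drawn double in the starting molecule, are ring bonds too. Barriers are told in electronic energy, at B3LYP-D3(BJ)/def2-SVP; every barrier is taken from the separated molecules; no structure was relaxed in a solvent model: each such model acts on the gas-phase geometries as they are. In the gas phase this step's barrier is 23.0 kcal/mol; in a conductor-like polarizable continuum model of acetonitrile it is 24.7 kcal/mol, and the shift is +1.7 kcal/mol. Looking at all 99 counted steps of this class, eight of ten shifts lie from +1.3 kcal/mol to +2.3 kcal/mol, around a median of +1.7 kcal/mol; this step, itself counted, lies within that span. Should a further step of the class come up, add 1.7 kcal/mol to its barrier in the gas phase to estimate the one in the conductor-like model of acetonitrile; the margin that goes with the estimate is 0.6 kcal/mol (so far does the span reach from its median); the margin tells how well the one medium's barrier can stand in for the other's, nothing on the continuum model's accuracy. For the step at hand, 23.0 kcal/mol plus 1.7 kcal/mol gives 24.7 kcal/mol, the very value computed in the conductor-like model of acetonitrile, to the tenth; the barrier in the gas phase, left as it is, lies 1.7 kcal/mol from the value computed in the conductor-like model of acetonitrile.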